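`CC(C)C[C:7](/[CH:9]=[CH:6]\[CH:2]=[CH2:4])=[O:5]`

What has to be made and broken at C4-O5, C2-C6, C9-C7, C4-C2, C6-C9 and C7-O5 in `CC(C)C[C:7](/[CH:9]=[CH:6]\[CH:2]=[CH2:4])=[O:5]>>CC(C)C[C:7]1=[CH:9][CH:6]=[CH:2][CH2:4][O:5]1`? As drawn, from left to right, this step is a 6 pi electrocyclic ring closure.

What is the starting molecule? It is an open-chain ketone. C7 is the carbonyl carbon and O5 its oxygen. From C7 runs a chain of four carbons, C9, C6, C2 and C4, with a double bond between C9 and C6 and another between C2 and C4. C7 and C2 are drawn cis across the C6-C9 double bond.

What sits at the reacting atoms? C9, C6 and C2 bear one hydrogen each, and C4 is a methylene end with two hydrogens. O5 bears nothing beyond its double bond to C7. C7 carries an isobutyl group, attached through its methylene carbon. That group stands outside the six atoms of the chain, O5 and C7 through C4.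

Which connection is new? C4-O5 forms, joining the two ends of that chain. It is the one new bond between atoms, and no bond breaks outright. No hydrogen moves.

What happens to the other five bonds? Each keeps its two atoms and changes its order. C4-C2 drops to a single bond, C6-C9 drops to a single bond, and C7-O5 drops to a single bond. C2-C6 rises to a double bond, and C9-C7 rises to a double bond.

What is new in the product? It holds a ring of six atoms, five carbons and O5. O5 is now a ring oxygen bonded to C4 and C7, C4 is a ring methylene, and C7 bears the isobutyl group.

The geometries come from B3LYP-D3(BJ)/def2-SVP; the barriers, electronic energies in the gas phase, count from the reactant at its lowest located minimum. 21.3 kcal/mol at B3LYP-D3(BJ)/def2-SVP, 22.3 kcal/mol at ωB97M-V/def2-TZVP: this step's barrier moves by +1.0 kcal/mol between the two. In its class, 171 steps computed alike, the same change comes to +1.8 kcal/mol in the median and to between +1.0 kcal/mol and +3.1 kcal/mol in eight of ten: this step lies at the lower edge of that span. For a next step of this class computed alike: add the class's median to the barrier at B3LYP-D3(BJ)/def2-SVP and allow for 1.3 kcal/mol: so near the sum came to the barrier at ωB97M-V/def2-TZVP in eight of ten or more of these steps. For this step the sum is 23.1 kcal/mol and the barrier at ωB97M-V/def2-TZVP 22.3 kcal/mol: 0.8 kcal/mol apart, within the allowance.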